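`Cl/[CH:7]=[CH:9]/[CH:5]=[CH2:6].O=C1CC[CH:2]=[C:1]1Br`

Two bonds have to be made here: C6-C2 forms and C7-C1 forms. Nothing is broken outright. C6-C5 drops to a single bond, C9-C7 drops to a single bond and C2-C1 drops to a single bond, while C5-C9 rises to a double bond.

The diene is `Cl/[CH:7]=[CH:9]/[CH:5]=[CH2:6]`, with chlorine on C7. Its partner is `O=C1CC[CH:2]=[C:1]1Br`, a five-membered ring ketone with bromine on C1, the carbon next to the carbonyl group. In the product `O=C1CC[C@@H:2]2[CH2:6][CH:5]=[CH:9][C@H:7](Cl)[C@:1]12Br` a new six-membered ring is joined to the five-membered one along C2-C1, and the carbon that holds chlorine is bonded to the carbon that holds bromine.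

At the saddle point the reacting atoms form a ring of six atoms, and the approach is endo. That structure, like the minima on both sides of it, was optimised at B3LYP-D3(BJ)/def2-SVP; every other level named below is a single point on those geometries.

What does a bench chemist want from such a result? How high is the barrier, and how far does the answer depend on the level that is asked? How much energy does the ring closure give back?

A word on the convention: barriers are counted from the separated molecules; unless something else is named they are given in electronic energy, in the gas phase, at B3LYP-D3(BJ)/def2-SVP. For the barrier itself, on the geometries optimised at B3LYP-D3(BJ)/def2-SVP, the saddle point's and those of the minima on both sides, the barrier in electronic energy above the separated molecules in the gas phase comes to 10.8 kcal/mol at B3LYP-D3(BJ)/def2-SVP, 18.2 kcal/mol at M06-2X/def2-TZVP, 9.1 kcal/mol at PBE0-D3(BJ)/def2-SVP, 12.8 kcal/mol at PBE0-D3(BJ)/def2-TZVP and 19.1 kcal/mol at ωB97M-V/def2-TZVP.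

The reaction energies come next. The geometry's own level gives a -41.4 kcal/mol reaction energy in electronic energy between the separate, relaxed molecules of the two sides at B3LYP-D3(BJ)/def2-SVP in the gas phase. Next in the list stands a -37.7 kcal/mol reaction energy in electronic energy between the separate, relaxed molecules of the two sides at M06-2X/def2-TZVP//B3LYP-D3(BJ)/def2-SVP in the gas phase. Then there is a -49.7 kcal/mol reaction energy in electronic energy between the separate, relaxed molecules of the two sides at PBE0-D3(BJ)/def2-SVP//B3LYP-D3(BJ)/def2-SVP in the gas phase. With the other basis set one finds a -41.2 kcal/mol reaction energy in electronic energy between the separate, relaxed molecules of the two sides at PBE0-D3(BJ)/def2-TZVP//B3LYP-D3(BJ)/def2-SVP in the gas phase. The list closes with a -41.1 kcal/mol reaction energy in electronic energy between the separate, relaxed molecules of the two sides at ωB97M-V/def2-TZVP//B3LYP-D3(BJ)/def2-SVP in the gas phase.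

Now the shifts of the barrier against the geometry's own level, in the same order. In electronic energy in the gas phase, the change from B3LYP-D3(BJ)/def2-SVP to M06-2X/def2-TZVP//B3LYP-D3(BJ)/def2-SVP raises the barrier, counted from the separated molecules, by 7.4 kcal/mol. In electronic energy in the gas phase, the change from B3LYP-D3(BJ)/def2-SVP to PBE0-D3(BJ)/def2-SVP//B3LYP-D3(BJ)/def2-SVP lowers the barrier, counted from the separated molecules, by 1.7 kcal/mol. In electronic energy in the gas phase, the change from B3LYP-D3(BJ)/def2-SVP to PBE0-D3(BJ)/def2-TZVP//B3LYP-D3(BJ)/def2-SVP raises the barrier, counted from the separated molecules, by 2.1 kcal/mol. In electronic energy in the gas phase, the change from B3LYP-D3(BJ)/def2-SVP to ωB97M-V/def2-TZVP//B3LYP-D3(BJ)/def2-SVP raises the barrier, counted from the separated molecules, by 8.3 kcal/mol.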